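`C/[C:8](C1OCCO1)=[S+:2]\[O-:1].FC(F)(F)[C:4]#[CH:6]`

What does exchanging the trifluoromethyl group on C4 for a difluoromethyl group do to the step that builds the ring?

Both reactions start from the same molecule, `C/[C:8](=[S+:2]\[O-:1])C1OCCO1`. In it, C8 bears a methyl group and a five-membered ring with two oxygen atoms, and is double-bonded to S2. S2 carries a formal positive charge and is joined to O1, which carries a formal negative charge. In both reactions, this molecule meets a triple bond, C4-C6, with a hydrogen on C6. In both, C8-C4 and O1-C6 form, C8-S2 drops to a single bond, and C4-C6 ends as a double bond. The new ring contains C8, S2, O1, C6 and C4.

Only the group on C4 differs: the partners are `[CH:6]#[C:4]C(F)(F)F` and `[CH:6]#[C:4]C(F)F`. The varied group therefore sits directly on an atom that gains a bond. What happens to the barrier? Does the new bond at C4 run ahead of the one at C6? How evenly do the bonds change, and where does each step end?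

The barrier comes first, and barriers are counted from the separated molecules; unless something else is named they are given in electronic energy, in the gas phase, at ωB97M-V/def2-TZVP//B3LYP-D3(BJ)/def2-SVP. Going from the trifluoromethyl member to the difluoromethyl member raises the barrier in electronic energy above the separated molecules at ωB97M-V/def2-TZVP//B3LYP-D3(BJ)/def2-SVP in the gas phase by 1.5 kcal/mol, from 19.8 kcal/mol to 21.3 kcal/mol.

Now the transition states, where the reacting atoms form a ring of five atoms in each member. For what comes next, the bond orders are of Wiberg's kind, in the IAO basis, at B3LYP-D3(BJ)/def2-SVP. The group stands on C4. The first bond to ask about is C8-C4, the bond that C4 gains, and then O1-C6, at the other end of the triple bond. Which of the two has come further? O1-C6 and C8-C4 are about equally far along at the transition state of the trifluoromethyl member. At the transition state of the difluoromethyl member, O1-C6 and C8-C4 are about equally far along. Set side by side, the two members are about the same in the mean share of their change in bond order that the two forming bonds have made, the share of its change in bond order that C8-C4 has made and the share of its change in bond order that O1-C6 has made, all at the transition state.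

How evenly do the two new bonds grow? The calculation assigns a synchronicity of 0.94 at the transition state of the trifluoromethyl member, and a synchronicity of 0.99 at the transition state of the difluoromethyl member.

Where on the path does each saddle point lie? The transition state is early in both members.

Where does each step end? Both end at the closed ring, and the reaction energy in electronic energy between the separate, relaxed molecules of the two sides at ωB97M-V/def2-TZVP//B3LYP-D3(BJ)/def2-SVP in the gas phase for the trifluoromethyl member, -60.2 kcal/mol, is lower than that for the difluoromethyl member, -57.0 kcal/mol.

One more look at the barriers closes the answer: the barrier in electronic energy above the separated molecules at B3LYP-D3(BJ)/def2-SVP in the gas phase for the trifluoromethyl member, 8.7 kcal/mol, and that for the difluoromethyl member, 9.6 kcal/mol, are about the same.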